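Which bonds have to be made and broken between the labelled atoms of `O=[C:8]=[CH:1]/[CH:7]=[C:9](/c1ccc(F)cc1)[CH:6]=[CH2:5]>>O=[C:8]1[CH2:5][CH:6]=[C:9](c2ccc(F)cc2)[CH:7]=[CH:1]1`?

The step drawn here, read from left to right, is a six-electron ring closure of a dienylketene to a cyclohexa-2,4-dienone.

One bond forms, C8-C5, and none breaks.

What are the two molecules? The reactant is an open chain. C8 is the ketene carbon, double-bonded to oxygen and to C1. C1 is singly bonded to C7, C7 is double-bonded to C9, C9 is singly bonded to C6, and C6 is double-bonded to the terminal carbon C5. The product is a six-membered ring of C8, C5, C6, C9, C7 and C1, with C8 as its carbonyl carbon.

What becomes of the bonds of the chain? C8-C1, C7-C9 and C6-C5 each drop to a single bond. C1-C7 and C9-C6 each rise to a double bond.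

What sits at the atoms of the new bond? C8 carries the oxygen and no hydrogen. C5 carries two hydrogens, and in the product it is a methylene group between C8 and C6. A para-fluorophenyl group sits on C9.

The geometries are those optimised in the gas phase, and a solvent model enters by single-point energies on them; all barriers rest on electronic energies from B3LYP-D3(BJ)/def2-SVP; each barrier stands above the minimum at the reactant end of the path.

This step has a barrier of 6.8 kcal/mol in the gas phase and one of 6.6 kcal/mol in a conductor-like polarizable continuum model of toluene; the shift with the change of medium is -0.2 kcal/mol.

With 67 steps of this class counted, the shift of the barrier has -0.2 kcal/mol as its median and -0.3 kcal/mol to -0.1 kcal/mol as the span of eight in ten; this step, itself counted, lies within that span.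

If a further step of this class is in question, the estimate of the barrier in the conductor-like model of toluene is the value in the gas phase less 0.2 kcal/mol, in most cases within 0.1 kcal/mol, the farthest that the span runs from its median; the margin speaks of the shift alone and leaves open whether the continuum model is right.

For the step at hand, 6.8 kcal/mol less 0.2 kcal/mol gives 6.6 kcal/mol, the very value computed in the conductor-like model of toluene, to the tenth; with nothing taken off the gap would be 0.2 kcal/mol.

How often such an estimate holds was counted on some computed cases of the class; for further cases it may hold less often.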